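Let us start with the bonds that have to change in `C[S@+:3]([CH2:4][C:2](Oc1ccccc1)=[CH2:8])[CH2-:5]>>C[S:3][CH2:5][CH2:8][C:2](Oc1ccccc1)=[CH2:4]`: C8-C5 is the new bond, and C4-S3 breaks. We read the labels slowly. S3 carries a methyl group, C4 and C5, and it bears the formal positive charge, while C5 is a methylene carbon with the formal negative charge. C4 is a methylene carbon that links S3 to C2. C2 carries the phenoxy group and a double bond to the terminal methylene carbon C8. On the right of the arrow both formal charges are gone, the methyl group stays on S3, and C5 is joined to both S3 and C8. C2-C4 rises to a double bond, C8-C2 drops to a single bond, and the phenoxy group stays on C2. The step drawn here, read from left to right, is a [2,3]-sigmatropic rearrangement of an allylic sulfonium or ammonium ylide.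

At the saddle point the reacting atoms form a ring of five atoms. We have that saddle point and the minima on both sides optimised at B3LYP-D3(BJ)/def2-SVP, and we keep those structures. Single points on them come at B3LYP/6-31G(d) and at ωB97X-D/def2-SVP. Two questions are open on the board. How high is the barrier at each of these levels? And what does going from the level of the geometry to each of the others do to that number?

Let us fix our terms before any number: here the level is B3LYP-D3(BJ)/def2-SVP in the gas phase, energies are told in electronic energy and a barrier is measured from the reactant at its lowest located minimum, save where something else is named. We take the shifts ahead of the barriers, one level at a time. From B3LYP-D3(BJ)/def2-SVP to B3LYP/6-31G(d)//B3LYP-D3(BJ)/def2-SVP the barrier, counted from the reactant at its lowest located minimum, moves by 0.6 kcal/mol: the two values count as about the same; both barriers are in electronic energy in the gas phase. Now the second single point, on the same structures. From B3LYP-D3(BJ)/def2-SVP to ωB97X-D/def2-SVP//B3LYP-D3(BJ)/def2-SVP the barrier, counted from the reactant at its lowest located minimum, rises by 2.8 kcal/mol; both barriers are in electronic energy in the gas phase.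

With the shifts on the board, we write up the barriers themselves. Keeping the structures of the saddle point and of the minima on both sides as B3LYP-D3(BJ)/def2-SVP gave them, the barrier in electronic energy above the reactant at its lowest located minimum in the gas phase is 4.2 kcal/mol at B3LYP-D3(BJ)/def2-SVP, 3.6 kcal/mol at B3LYP/6-31G(d) and 7.0 kcal/mol at ωB97X-D/def2-SVP.

A further question remains: how far apart in energy are the two ends of the step? For the reactant and the product the calculation gives a -56.9 kcal/mol reaction energy in electronic energy between the reactant and the product, each at its lowest located minimum at B3LYP-D3(BJ)/def2-SVP in the gas phase. Next comes a -59.3 kcal/mol reaction energy in electronic energy between the reactant and the product, each at its lowest located minimum at B3LYP/6-31G(d)//B3LYP-D3(BJ)/def2-SVP in the gas phase. The third entry on the board is a -62.1 kcal/mol reaction energy in electronic energy between the reactant and the product, each at its lowest located minimum at ωB97X-D/def2-SVP//B3LYP-D3(BJ)/def2-SVP in the gas phase.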